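In `C[SiH2:4][CH2:2][C@@H:8](C1CC1)[F:3]`, Si4 carries a methyl group and two hydrogens. C2 is a methylene link between Si4 and C8, and C8 bears F3, a hydrogen and a cyclopropyl ring. The fluorine and the silicon thus stand on neighbouring carbons.

What does the step do to this chain? It is drawn as `C[SiH2:4][CH2:2][C@@H:8](C1CC1)[F:3]>>C[SiH2:4][F:3].C1CC1[CH:8]=[CH2:2]`. As drawn, from left to right, this step is a four-centre beta-elimination of a 2-substituted ethylsilane. The Si4-F3 bond forms, while the Si4-C2 bond and the C8-F3 bond break. The C2-C8 bond rises to a double bond, and the cyclopropyl ring stays on C8.

How much should this cost? The forecaster reasoned that silicon would begin to bind fluorine while still holding C2. It thought that this four-centre geometry would cost energy. It expected silicon to ease that cost by tolerating an expanded coordination sphere. It also expected the cyclopropyl group on C8 to help as a donor toward a partly positive carbon. The forecaster concluded that the cost would outweigh both aids.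

How much should the step release? The forecaster judged that a strong silicon-fluorine bond and a carbon-carbon pi bond would outweigh the loss of a carbon-fluorine bond and a silicon-carbon bond. It expected conjugation with the cyclopropyl ring to steady the alkene further.

So how high is the saddle point? Energies are given in electronic energy at ωB97M-V/def2-TZVP//B3LYP-D3(BJ)/def2-SVP in the gas phase and a barrier is counted from the reactant at its lowest located minimum, unless something else is named. The calculation gives a barrier of 30.7 kcal/mol at ωB97M-V/def2-TZVP//B3LYP-D3(BJ)/def2-SVP in the gas phase, in electronic energy, above the reactant at its lowest located minimum. The blind forecast of 37.0 kcal/mol for the barrier in electronic energy above the reactant at its lowest located minimum at ωB97M-V/def2-TZVP//B3LYP-D3(BJ)/def2-SVP in the gas phase turned out 6.3 kcal/mol too high.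

Does that number stay put when the method changes? Across the levels, the barrier in electronic energy above the reactant at its lowest located minimum in the gas phase, always with the saddle point and the minima on both sides as optimised at B3LYP-D3(BJ)/def2-SVP, comes to 32.7 kcal/mol at B3LYP-D3(BJ)/def2-SVP, 31.1 kcal/mol at B3LYP-D3(BJ)/6-31G(d), 33.5 kcal/mol at M06-2X/def2-TZVP, 37.0 kcal/mol at ωB97X-D/def2-SVP and 30.7 kcal/mol at ωB97M-V/def2-TZVP. Taking the geometry's own level as the reference, from B3LYP-D3(BJ)/def2-SVP to B3LYP-D3(BJ)/6-31G(d)//B3LYP-D3(BJ)/def2-SVP the barrier, counted from the reactant at its lowest located minimum, falls by 1.6 kcal/mol; both barriers are in electronic energy in the gas phase. Next, from B3LYP-D3(BJ)/def2-SVP to M06-2X/def2-TZVP//B3LYP-D3(BJ)/def2-SVP the barrier, counted from the reactant at its lowest located minimum, moves by 0.8 kcal/mol: the two values count as about the same; both barriers are in electronic energy in the gas phase. Then, from B3LYP-D3(BJ)/def2-SVP to ωB97X-D/def2-SVP//B3LYP-D3(BJ)/def2-SVP the barrier, counted from the reactant at its lowest located minimum, rises by 4.3 kcal/mol; both barriers are in electronic energy in the gas phase.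

What happens once a continuum surrounds the molecule? Four treatments stand beside the isolated case. With the first, at B3LYP-D3(BJ)/def2-SVP, in electronic energy, a conductor-like polarizable continuum model of toluene in place of the gas phase lowers the barrier, counted from the reactant at its lowest located minimum, by 1.7 kcal/mol. With the second, at B3LYP-D3(BJ)/def2-SVP, in electronic energy, the SMD (solvation model based on density) continuum model of toluene in place of the gas phase lowers the barrier, counted from the reactant at its lowest located minimum, by 1.7 kcal/mol. With the third, at B3LYP-D3(BJ)/def2-SVP, in electronic energy, a conductor-like polarizable continuum model of acetonitrile in place of the gas phase lowers the barrier, counted from the reactant at its lowest located minimum, by 3.0 kcal/mol. With the fourth, at B3LYP-D3(BJ)/def2-SVP, in electronic energy, the SMD (solvation model based on density) continuum model of acetonitrile in place of the gas phase lowers the barrier, counted from the reactant at its lowest located minimum, by 3.5 kcal/mol.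

Where does the step lead? It ends with a reaction energy of -18.3 kcal/mol at ωB97M-V/def2-TZVP//B3LYP-D3(BJ)/def2-SVP in the gas phase, in electronic energy, between the minima at the two ends of the path. The path also has a reaction energy of -16.2 kcal/mol at B3LYP-D3(BJ)/def2-SVP in the gas phase, in electronic energy, between the minima at the two ends of the path. The products show a reaction energy of -14.9 kcal/mol at ωB97M-V/def2-TZVP//B3LYP-D3(BJ)/def2-SVP in the gas phase, in electronic energy, between the separate, relaxed molecules of the two sides. The blind forecast of -30.0 kcal/mol for the reaction energy in electronic energy between the separate, relaxed molecules of the two sides at ωB97M-V/def2-TZVP//B3LYP-D3(BJ)/def2-SVP in the gas phase turned out 15.1 kcal/mol too low.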